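`c1cc([C:1]2=[CH:4][CH:6]=[CH:2][CH2:7][S:5]2)co1`

Notes to self, starting with what sits where. A furan ring hangs on C1 through one of its ring carbons. C1 belongs to a six-membered ring and is bonded to S5 on one side and to C4 on the other. The second neighbour of S5 is C7, the saturated methylene carbon of the ring, and C7 is also bonded to C2. The ring has two double bonds as drawn, C4-C1 and C2-C6, and a single bond C6-C4 joins them. So the furan ring stands directly on the carbon that carries sulfur.

The step as drawn: `c1cc([C:1]2=[CH:4][CH:6]=[CH:2][CH2:7][S:5]2)co1>>c1cc([C:1](=[S:5])/[CH:4]=[CH:6]\[CH:2]=[CH2:7])co1`.

As drawn, from left to right, this step is a six-electron ring opening of a 2H-thiopyran, in which the bond from sulfur to the saturated ring carbon breaks, to an open-chain thiocarbonyl compound with a cis middle double bond.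

Reading the two sides against each other: S5-C7 breaks. S5-C1 rises to a double bond, C7-C2 rises to a double bond, and C6-C4 rises to a double bond. C4-C1 drops to a single bond, and C2-C6 drops to a single bond. The open chain runs from S5 through C1, C4, C6 and C2 to C7, which is now a terminal methylene.

The forecaster reasoned that the opening would pass through a single transition state with no intermediate. The forecaster argued that the long and weak bond from sulfur to C7 should stretch easily. It reasoned that the new thiocarbonyl group would be a weak double bond, so the open chain should not be strongly favoured. The forecaster thought the furan ring could conjugate with the forming carbon-sulfur double bond and lower the late part of the path. The forecaster expected a somewhat uphill step with a transition state resembling the product. It expected S5-C7 to be considerably stretched there and the double bonds to be largely shifted. From all this it inferred a height for the barrier.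

Now the path itself. Ground rules for everything below: here the level is B3LYP-D3(BJ)/def2-SVP in the gas phase, energies are told in electronic energy and a barrier is measured from the minimum at the reactant end of the path, save where something else is named. By bond order is meant the Wiberg bond order in the IAO basis, by charge the IAO charge.

S5-C7 is the bond to watch: the point at 4% of the stretch of the path in which the bonds change has an electronic energy at B3LYP-D3(BJ)/def2-SVP in the gas phase of 7.8 kcal/mol above the minimum at the reactant end of the path, with 1.97 Å for S5-C7 (bond order 0.93).

Where does the transition state lie? 70% of the stretch of the path in which the bonds change lies before the transition state.

How high is the saddle point? The calculation gives a 33.0 kcal/mol barrier at ωB97M-V/def2-TZVP//B3LYP-D3(BJ)/def2-SVP in the gas phase, in electronic energy, above the minimum at the reactant end of the path. Beside that figure stands a 25.7 kcal/mol barrier at B3LYP-D3(BJ)/def2-SVP in the gas phase, in electronic energy, above the minimum at the reactant end of the path. The blind forecast of 28.0 kcal/mol for the barrier in electronic energy above the minimum at the reactant end of the path at B3LYP-D3(BJ)/def2-SVP in the gas phase lies 2.3 kcal/mol over the calculated value.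

On the position of the saddle point, the blind forecast that the transition state would be late holds: at the transition state the breaking bond stands at 76% of its change in bond order; under 40% counts as early and over 60% as late, so it is late; the per cent of the stretch measures something else, the place on the way. Turning to the shape of the path: the blind forecast that the path would run in one stage holds: the path runs in one stage.

Then to S5-C7 again: the point at 98% of the stretch of the path in which the bonds change has an electronic energy at B3LYP-D3(BJ)/def2-SVP in the gas phase of 24.3 kcal/mol above the minimum at the reactant end of the path, with 2.87 Å for S5-C7 (bond order 0.12).

From the point at 98% of that stretch the energy has 3.5 kcal/mol yet to fall to the minimum at the product end of the path. The step comes with a reaction energy of 20.8 kcal/mol at B3LYP-D3(BJ)/def2-SVP in the gas phase, in electronic energy, between the minima at the two ends of the path.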